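Two bonds have to be made and one broken in `C[Si:3]Cl.CC[SiH3:4]>>CC[SiH2:4][Si@@H:3](C)Cl`: Si3-Si4 forms, Si3-H4 forms, and Si4-H4 breaks. Reading the drawing atom by atom, H4 starts on Si4 and ends on Si3. Si3 goes from two neighbours to four, while Si4 keeps its ethyl group and its other two hydrogens. As drawn, from left to right, this step is an insertion of a silylene into the Si-H bond of a hydrosilane. The silylene in this step bears a chlorine atom on its silicon.

A sceptic wants to know what one figure for this step is worth. Which energy of the saddle point is being quoted? Counted from what starting point? How far apart do the possible answers lie? Nothing can be weighed until the terms are fixed: unless something else is named, barriers are counted from the separated molecules and given in electronic energy, in the gas phase, at ωB97M-V/def2-TZVP//B3LYP-D3(BJ)/def2-SVP. On those terms, the calculation finds a 4.1 kcal/mol barrier at ωB97M-V/def2-TZVP//B3LYP-D3(BJ)/def2-SVP in the gas phase, in electronic energy, above the separated molecules.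

That is the starting figure, and each further kind of energy has to be checked against it. Zero-point energy is the vibrational energy that a molecule keeps even in its lowest vibrational state. With that term included, the step shows a 5.1 kcal/mol barrier at ωB97M-V/def2-TZVP//B3LYP-D3(BJ)/def2-SVP in the gas phase, in electronic energy with zero-point energy, above the separated molecules. How does that compare with the bare figure? The barrier, counted from the separated molecules, moves by 1.0 kcal/mol when electronic energy with zero-point energy takes the place of electronic energy at B3LYP-D3(BJ)/def2-SVP in the gas phase: the two values count as about the same.

What about enthalpy? Next comes a 4.5 kcal/mol barrier at ωB97M-V/def2-TZVP//B3LYP-D3(BJ)/def2-SVP in the gas phase, in enthalpy, above the separated molecules. Is that a real departure from the starting figure? The barrier, counted from the separated molecules, moves by 0.4 kcal/mol when enthalpy takes the place of electronic energy at B3LYP-D3(BJ)/def2-SVP in the gas phase: the two values count as about the same.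

What about free energy? In the harmonic treatment, the step carries a 16.9 kcal/mol barrier at ωB97M-V/def2-TZVP//B3LYP-D3(BJ)/def2-SVP in the gas phase, in free energy (harmonic, 1 atm), above the separated molecules. What separates this from the electronic figure? The barrier, counted from the separated molecules, rises by 12.8 kcal/mol when free energy (harmonic, 1 atm) takes the place of electronic energy at B3LYP-D3(BJ)/def2-SVP in the gas phase.

Does the handling of the low modes alter the answer? Treated after Grimme, they give a 17.5 kcal/mol barrier at ωB97M-V/def2-TZVP//B3LYP-D3(BJ)/def2-SVP in the gas phase, in free energy (low modes after Grimme, 1 atm), above the separated molecules. Set beside the electronic figure, the barrier, counted from the separated molecules, rises by 13.4 kcal/mol when free energy (low modes after Grimme, 1 atm) takes the place of electronic energy at B3LYP-D3(BJ)/def2-SVP in the gas phase.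

One decision remains, the standard state. On the molar standard state, the harmonic treatment gives a 15.0 kcal/mol barrier at ωB97M-V/def2-TZVP//B3LYP-D3(BJ)/def2-SVP in the gas phase, in free energy (harmonic, 1 M), above the separated molecules. Once more the comparison has to be made: the barrier, counted from the separated molecules, rises by 10.9 kcal/mol when free energy (harmonic, 1 M) takes the place of electronic energy at B3LYP-D3(BJ)/def2-SVP in the gas phase. With the low modes after Grimme on that same standard state, the calculation arrives at a 15.6 kcal/mol barrier at ωB97M-V/def2-TZVP//B3LYP-D3(BJ)/def2-SVP in the gas phase, in free energy (low modes after Grimme, 1 M), above the separated molecules. The last comparison runs the same way: the barrier, counted from the separated molecules, rises by 11.5 kcal/mol when free energy (low modes after Grimme, 1 M) takes the place of electronic energy at B3LYP-D3(BJ)/def2-SVP in the gas phase.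

Where does the step lead? The step has a reaction energy of -36.6 kcal/mol at B3LYP-D3(BJ)/def2-SVP in the gas phase, in electronic energy, between the minima at the two ends of the path. The path closes with a reaction energy of -37.8 kcal/mol at ωB97M-V/def2-TZVP//B3LYP-D3(BJ)/def2-SVP in the gas phase, in electronic energy, between the minima at the two ends of the path.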